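`CO[C:8]1=[C:1](OC(C)C)[CH2:7][S:3](=O)(=O)[CH2:6]1>>CO[C:8]([C:1](OC(C)C)=[CH2:7])=[CH2:6].O=[S:3]=O`

`CO[C:8]1=[C:1](c2ccncc2)[CH2:7][S:3](=O)(=O)[CH2:6]1>>CO[C:8]([C:1](c1ccncc1)=[CH2:7])=[CH2:6].O=[S:3]=O`

Each of the two reactions drawn here, read from left to right, is a cheletropic loss of sulfur dioxide from a 3-sulfolene to a diene.

One change separates the isopropoxy member from the 4-pyridyl member: the group on C1. In the isopropoxy member that group is an isopropyl ether oxygen, and in the 4-pyridyl member it is a pyridine ring joined through the carbon opposite its nitrogen. Each reactant is a five-membered ring of one sulfur and four carbons, with two oxygens on the sulfur. Walking round it: S3, C7, C1, C8, C6, back to S3, with the ring double bond between C1 and C8 and a methoxy group on C8.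

The bond changes are the same for both members. C7-S3 and C6-S3 break, and no bond forms between atoms that started apart. Then C1-C8 drops to a single bond, while C7-C1 and C8-C6 each rise to a double bond.

Now the position of the varied group. C1 keeps all its neighbours, so the group stands on an atom that makes and breaks no bond to another atom. C1 is an end of the ring double bond and is directly bonded to C7, one of the two carbons that part from S3. C6, the other one, is two bonds from C1, by way of C8.

Two molecules come out of each member: sulfur dioxide, made of S3 and its two oxygens, and an open-chain diene with C7 and C6 as its methylene ends, the varied group on C1 and the methoxy group on C8.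

The numbers compared are electronic energies in the gas phase; the energies at both levels rest on the geometries optimised at B3LYP-D3(BJ)/def2-SVP; at 1.0 kcal/mol or less a gap counts as too close to call; either member's barrier starts from the reactant at its lowest located minimum.

The isopropoxy member comes to a barrier of 18.1 kcal/mol at B3LYP-D3(BJ)/def2-SVP, the 4-pyridyl member to one of 19.9 kcal/mol; the isopropoxy member's is the lower by 1.8 kcal/mol.

At ωB97M-V/def2-TZVP one finds a barrier of 32.4 kcal/mol for the isopropoxy member and of 32.0 kcal/mol for the 4-pyridyl member: the two lie 0.4 kcal/mol apart, too close to call.

The change from B3LYP-D3(BJ)/def2-SVP to ωB97M-V/def2-TZVP moves the isopropoxy member's barrier by +14.3 kcal/mol and the 4-pyridyl member's by +12.1 kcal/mol; the 4-pyridyl member's barrier less the isopropoxy member's makes a gap of +1.8 kcal/mol before the change and of -0.4 kcal/mol after, a move of 2.2 kcal/mol.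

With 438 pairs of 294 reactions of this class counted, a barrier's move has a median size of 13.9 kcal/mol, a gap's move one of 0.6 kcal/mol, and eight of ten gaps move by no more than 1.2 kcal/mol; where the gap is called at B3LYP-D3(BJ)/def2-SVP, in 266 pairs, the order holds at ωB97M-V/def2-TZVP in 229, turns in none and is too close to call in 37; this pair is one of those counted.

Should a further pair of this class come up, what the gap is at B3LYP-D3(BJ)/def2-SVP serves as the estimate at ωB97M-V/def2-TZVP, and eight of ten stay within 1.2 kcal/mol of that; a single barrier is another matter: its median move, 13.9 kcal/mol, is at least twice the gap's, 0.6 kcal/mol; these numbers leave aside how near either level comes to the truth.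

This pair's own move of the gap, 2.2 kcal/mol, lies beyond the 1.2 kcal/mol that covers eight cases of ten; and the order that is called at B3LYP-D3(BJ)/def2-SVP cannot be called at ωB97M-V/def2-TZVP.

How often such an estimate holds was counted on some computed cases of the class; for further cases it may hold less often.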